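`[N-:8]=[N+:9]=[O:4].CC(=O)OC[C:7]1=[CH:6]CCCC1`

As drawn, C7 carries a methylene that bears the acetate ester group, C6 carries one hydrogen, and both alkene carbons belong to a six-membered ring. The partner is a three-atom chain, with O4 and N8 at its ends and N9 in the middle. The reaction as drawn is `[N-:8]=[N+:9]=[O:4].CC(=O)OC[C:7]1=[CH:6]CCCC1>>CC(=O)OC[C@@:7]12CCCC[C@@H:6]1[N:8]=[N:9][O:4]2`. The step drawn here, read from left to right, is a 1,3-dipolar cycloaddition of nitrous oxide to an alkene. The new bonds are O4-C7 and N8-C6, and they close a five-membered ring of C7, C6, N8, N9 and O4. In the same step C7-C6 drops to a single bond and O4-N9 drops to a single bond.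

From these structures one would expect a sluggish addition. The forecaster reasoned that the cumulated double bonds of the dipole would be strong and its frontier orbitals low-lying. It expected heavy distortion of both partners before the orbitals overlapped usefully. Trading a carbon-carbon pi bond and one cumulated pi bond for two sigma bonds should release energy. The forecaster judged that a poor dipole would recover less of that energy than a typical one. It concluded that the reaction would run moderately downhill.

For the numbers that follow, here the level is ωB97M-V/def2-TZVP//B3LYP-D3(BJ)/def2-SVP in the gas phase, energies are told in electronic energy and a barrier is measured from the separated molecules, save where something else is named. At the transition state the reacting atoms form a ring of five atoms. The calculation gives a barrier of 29.1 kcal/mol in electronic energy above the separated molecules at ωB97M-V/def2-TZVP//B3LYP-D3(BJ)/def2-SVP in the gas phase. The blind forecast of 26.0 kcal/mol for the barrier in electronic energy above the separated molecules at ωB97M-V/def2-TZVP//B3LYP-D3(BJ)/def2-SVP in the gas phase came out 3.1 kcal/mol too low.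

That figure is one of several for the same saddle point. Next in line stands a barrier of 30.0 kcal/mol in electronic energy with zero-point energy above the separated molecules at ωB97M-V/def2-TZVP//B3LYP-D3(BJ)/def2-SVP in the gas phase. The enthalpy of activation is the heat content of the transition state minus that of the starting molecules: the electronic energy plus zero-point energy, thermal energy and the pressure-volume term. This kind of energy yields a barrier of 29.3 kcal/mol in enthalpy above the separated molecules at ωB97M-V/def2-TZVP//B3LYP-D3(BJ)/def2-SVP in the gas phase. Going from electronic energy to enthalpy at B3LYP-D3(BJ)/def2-SVP in the gas phase moves the barrier, counted from the separated molecules, by 0.2 kcal/mol: the two values count as about the same. Free energy then brings a barrier of 41.1 kcal/mol in free energy (harmonic, 1 atm) above the separated molecules at ωB97M-V/def2-TZVP//B3LYP-D3(BJ)/def2-SVP in the gas phase. Treating the low modes after Grimme gives a barrier of 41.4 kcal/mol in free energy (low modes after Grimme, 1 atm) above the separated molecules at ωB97M-V/def2-TZVP//B3LYP-D3(BJ)/def2-SVP in the gas phase. A change of standard state yields a barrier of 39.2 kcal/mol in free energy (harmonic, 1 M) above the separated molecules at ωB97M-V/def2-TZVP//B3LYP-D3(BJ)/def2-SVP in the gas phase. With both changes made, the value is a barrier of 39.5 kcal/mol in free energy (low modes after Grimme, 1 M) above the separated molecules at ωB97M-V/def2-TZVP//B3LYP-D3(BJ)/def2-SVP in the gas phase.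

Every barrier so far counts from the separated molecules. The other starting point is the complex of the two partners, the minimum at the reactant end of the path. From that zero the climb comes out as a barrier of 32.2 kcal/mol in electronic energy above the complex of the two partners at ωB97M-V/def2-TZVP//B3LYP-D3(BJ)/def2-SVP in the gas phase. The same zero carries a barrier of 36.7 kcal/mol in free energy (harmonic, 1 M) above the complex of the two partners at ωB97M-V/def2-TZVP//B3LYP-D3(BJ)/def2-SVP in the gas phase.

The step leads to the fused bicyclic product. The step has a reaction energy of -12.3 kcal/mol in electronic energy between the separate, relaxed molecules of the two sides at ωB97M-V/def2-TZVP//B3LYP-D3(BJ)/def2-SVP in the gas phase. The blind forecast of -14.0 kcal/mol for the reaction energy in electronic energy between the separate, relaxed molecules of the two sides at ωB97M-V/def2-TZVP//B3LYP-D3(BJ)/def2-SVP in the gas phase came out 1.7 kcal/mol too low, which counts as a hit. The path has a reaction energy of -9.2 kcal/mol in electronic energy between the minima at the two ends of the path at ωB97M-V/def2-TZVP//B3LYP-D3(BJ)/def2-SVP in the gas phase. The same path has a reaction energy of -3.0 kcal/mol in electronic energy between the minima at the two ends of the path at B3LYP-D3(BJ)/def2-SVP in the gas phase.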